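`[N-:3]=[N+:5]=[O:1].CC(C)(C)OC(=O)[C:6](C)=[CH2:9]`

I start with the alkene. C6 carries a methyl group and the tert-butyl ester group. C9 is a bare methylene end, with two hydrogens and nothing else. The other molecule is a chain of three atoms: N3 at one end, N5 in the middle, O1 at the other end. I write the step down: `[N-:3]=[N+:5]=[O:1].CC(C)(C)OC(=O)[C:6](C)=[CH2:9]>>CC(C)(C)OC(=O)[C@:6]1(C)[O:1][N:5]=[N:3][CH2:9]1`.

I read the product. O1 now sits on C6. N3 now sits on C9. So the bond O1-C6 forms and the bond N3-C9 forms. C6-C9 drops to a single bond. O1-N5 drops to a single bond. The drawn product holds a five-membered ring. C6 now bears four different neighbours: the methyl group, the ester group, O1 and C9.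

As drawn, from left to right, this step is a 1,3-dipolar cycloaddition of nitrous oxide to an alkene.

Now I ask how hard this is. The forecaster reasoned that nitrous oxide would be a reluctant reagent. Its linear arrangement would have to bend, and its frontier orbitals should match those of an alkene poorly. The ester should lower the empty orbital of the alkene, so the climb should be easier than for an alkene without an ester.

I turn to the balance of bonds. The forecaster reasoned that two pi bonds would be traded for two sigma bonds and a ring. It expected nitrous oxide to give up its cumulated stabilisation. It expected the ester to give up its conjugation with the alkene. The forecaster concluded that the balance would be downhill.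

Now I want energies. I fix the frame here: unless the sentence names something else, read every energy as electronic energy at ωB97M-V/def2-TZVP on geometries from B3LYP-D3(BJ)/def2-SVP in the gas phase and every barrier as measured from the separated molecules. The climb comes out as a 27.7 kcal/mol barrier above the separated molecules, in electronic energy at ωB97M-V/def2-TZVP//B3LYP-D3(BJ)/def2-SVP in the gas phase. On its height, the blind forecast of 27.0 kcal/mol for the barrier in electronic energy above the separated molecules at ωB97M-V/def2-TZVP//B3LYP-D3(BJ)/def2-SVP in the gas phase was 0.7 kcal/mol too low, which counts as a hit.

I keep the geometries and change only the level. Side by side, the barrier in electronic energy above the separated molecules in the gas phase, always with the saddle point and the minima on both sides as optimised at B3LYP-D3(BJ)/def2-SVP, comes to 22.0 kcal/mol at B3LYP-D3(BJ)/def2-SVP, 25.4 kcal/mol at M06-2X/6-31G(d), 22.1 kcal/mol at PBE0-D3(BJ)/def2-SVP, 26.5 kcal/mol at ωB97X-D/def2-SVP and 27.7 kcal/mol at ωB97M-V/def2-TZVP. I hold each of the others against the level that made the geometries. The first comparison: set against B3LYP-D3(BJ)/def2-SVP, M06-2X/6-31G(d)//B3LYP-D3(BJ)/def2-SVP raises the barrier, counted from the separated molecules, by 3.4 kcal/mol; both barriers are in electronic energy in the gas phase. Next comes this one: set against B3LYP-D3(BJ)/def2-SVP, ωB97X-D/def2-SVP//B3LYP-D3(BJ)/def2-SVP raises the barrier, counted from the separated molecules, by 4.5 kcal/mol; both barriers are in electronic energy in the gas phase. The last one: set against B3LYP-D3(BJ)/def2-SVP, PBE0-D3(BJ)/def2-SVP//B3LYP-D3(BJ)/def2-SVP moves the barrier, counted from the separated molecules, by 0.1 kcal/mol: the two values count as about the same; both barriers are in electronic energy in the gas phase.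

Where does the step lead? The step shows a -6.3 kcal/mol reaction energy between the minima at the two ends of the path, in electronic energy at ωB97M-V/def2-TZVP//B3LYP-D3(BJ)/def2-SVP in the gas phase. It also shows a 0.0 kcal/mol reaction energy between the minima at the two ends of the path, in electronic energy at B3LYP-D3(BJ)/def2-SVP in the gas phase. I also record a -10.5 kcal/mol reaction energy between the separate, relaxed molecules of the two sides, in electronic energy at ωB97M-V/def2-TZVP//B3LYP-D3(BJ)/def2-SVP in the gas phase. The blind forecast of -13.0 kcal/mol for the reaction energy in electronic energy between the separate, relaxed molecules of the two sides at ωB97M-V/def2-TZVP//B3LYP-D3(BJ)/def2-SVP in the gas phase was 2.5 kcal/mol too low.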